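`COc1ccc(/[CH:6]=[N+:5](/C)[O-:2])cc1.C1[CH:1]=[CH:8]1`

On seeing the two structures, the forecaster thought of a single-step cycloaddition in which the three-atom unit C6, N5, O2 of one molecule adds across the double bond C1-C8 of the small ring. The forecaster reasoned that the bent double bond of the three-membered ring would give up a great deal of energy on becoming single. It reasoned that the saddle point should therefore be reached with only slight deformation of either molecule. From this the forecaster concluded that the barrier should be low and that the transition state should lie early, with both forming bonds still long. The forecaster also argued that the carbon end of the three-atom unit would bond ahead of the oxygen end, so it expected C6-C1 to be the shorter of the two contacts.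

What has to be settled before any number is who is who: partner A is `COc1ccc(/[CH:6]=[N+:5](/C)[O-:2])cc1`, which bears O2, N5 and C6, and partner B is `[CH:8]1=[CH:1]C1`, which bears C1 and C8. As drawn, C6-C1 forms and O2-C8 forms, and the five reacting atoms close a ring; the path studied is the exo one.

How far apart are the carbon ends at the saddle point? The optimised structure has C6-C1 measuring 2.34 Å at the transition state. On that distance, the forecast of 2.25 Å for C6-C1 came out 0.09 Å too short, which counts as a hit. And the oxygen end? There the same structure shows O2-C8 measuring 2.13 Å. The forecast of 2.32 Å for O2-C8 came out 0.19 Å too long. The guess that C6-C1 would be the shorter of the two contacts did not hold.

A length alone does not tell how much bonding has been made, and a definition is needed for that: charges are IAO charges and bond orders are Wiberg bond orders in the IAO basis, at B3LYP-D3(BJ)/def2-SVP. With it, the calculation finds that C6-C1 stands at 28% of its change in bond order at the transition state and that O2-C8 stands at 31% of its change in bond order. For the pair, the two forming bonds have made 30% of their change in bond order on average. As to where the saddle point lies on the path, the blind forecast that the transition state would be early holds: this is an early transition state.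

What does it cost to get there? A convention comes before any energy: barriers are counted from the separated molecules; unless something else is named they are given in electronic energy, in the gas phase, at ωB97M-V/def2-TZVP//B3LYP-D3(BJ)/def2-SVP. How is the cost divided between the two molecules? At the level of the geometry, the 12.6 kcal/mol of electronic energy to distort partner A, the 7.2 kcal/mol of electronic energy to distort partner B and the electronic interaction energy of -15.0 kcal/mol between them add up to the barrier of 4.8 kcal/mol in electronic energy above the separated molecules at B3LYP-D3(BJ)/def2-SVP in the gas phase. How firmly does the height stand when the method is changed? One answer is a barrier in electronic energy above the separated molecules at PBE0-D3(BJ)/def2-TZVP//B3LYP-D3(BJ)/def2-SVP in the gas phase that comes to 8.1 kcal/mol, and another is a barrier in electronic energy above the separated molecules at ωB97X-D/def2-TZVP//B3LYP-D3(BJ)/def2-SVP in the gas phase that comes to 11.6 kcal/mol. The reference method yields a barrier in electronic energy above the separated molecules at ωB97M-V/def2-TZVP//B3LYP-D3(BJ)/def2-SVP in the gas phase that comes to 9.5 kcal/mol. Against this value, the blind forecast of 7.0 kcal/mol for the barrier in electronic energy above the separated molecules at ωB97M-V/def2-TZVP//B3LYP-D3(BJ)/def2-SVP in the gas phase came out 2.5 kcal/mol too low.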